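`C[C:9]#[N+:7][CH-:2][C:3](Oc1ccccc1)=[CH2:6]>>C[C:9]1=[N:7][CH:2]=[C:3](Oc2ccccc2)[CH2:6]1`

`COC(=O)C[C:3](=[CH2:6])[CH-:2][N+:7]#[C:9]C>>COC(=O)C[C:3]1=[CH:2][N:7]=[C:9](C)[CH2:6]1`

The pair shown is made of two reactions of a single class: each time, from left to right as drawn, a 1,5-electrocyclisation of a C-vinyl nitrile ylide.

The single change between the two structures is the group on C3: a phenoxy group in the phenoxy member, a (methoxycarbonyl)methyl group in the (methoxycarbonyl)methyl member. On the left-hand side of each reaction stands an open chain carrying formal charges, plus on N7 and minus on C2. N7 is joined to C9 by a triple bond and to C2 by a single bond, and C2 is joined to C3, which carries a double bond to the methylene carbon C6. The right-hand side of each reaction is a neutral five-membered ring with one nitrogen and four carbons. In both members the new bond is C9-C6, and it closes this ring; no bond between two atoms is gone. C9-N7 is triple on the left-hand side and double on the right-hand side. C2-C3 rises to a double bond, and C3-C6 drops to a single bond. On both sides of each reaction the changed group sits directly on C3, an atom whose bonds change. In the phenoxy member its oxygen is the atom bonded to C3; in the (methoxycarbonyl)methyl member its methylene carbon is. On the right-hand side C3 is a ring atom next to C6, one end of the new bond.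

A difference of 1.0 kcal/mol or less is too close to call; above that, the lower reaction energy is the more negative or less positive one; at neither level is a structure relaxed again: reactants and products stand as optimised at B3LYP-D3(BJ)/def2-SVP; neither the kind of energy nor the medium changes: each number is an electronic reaction energy in the gas phase; either member's reaction energy is a difference between the reactant and the product, each at its lowest located minimum: right-hand side less left-hand side. The phenoxy member has a reaction energy of -38.0 kcal/mol at B3LYP/def2-SVP, the (methoxycarbonyl)methyl member one of -42.4 kcal/mol, so that the (methoxycarbonyl)methyl member lies 4.4 kcal/mol lower. Taken at B3LYP-D3(BJ)/def2-SVP, the reaction energy is -38.9 kcal/mol in the phenoxy member's case and -41.2 kcal/mol in the (methoxycarbonyl)methyl member's: the (methoxycarbonyl)methyl member is lower in reaction energy by 2.3 kcal/mol. Subtracting the phenoxy member's reaction energy from the (methoxycarbonyl)methyl member's gives the energy of a formal exchange: the (methoxycarbonyl)methyl member's reaction forwards, the phenoxy member's backwards. As the level changes, the phenoxy member's reaction energy shifts by -0.9 kcal/mol, the (methoxycarbonyl)methyl member's by +1.2 kcal/mol; the difference between the two changes by 2.1 kcal/mol, from -4.4 kcal/mol to -2.3 kcal/mol. For this class the count runs over 121 pairs, which draw on 108 reactions: by size, reaction energies shift by 0.9 kcal/mol in the median and differences change by 0.5 kcal/mol; eight in ten differences change by no more than 0.9 kcal/mol; of 87 pairs with a lower member at B3LYP/def2-SVP, that member is still the lower at B3LYP-D3(BJ)/def2-SVP in 78, the other one in none, and the call is too close in 9; this pair was itself counted for the class. For one more pair from the class, take the difference at B3LYP-D3(BJ)/def2-SVP to be its value at B3LYP/def2-SVP: within 0.9 kcal/mol of that value eight times out of ten; the ranking is kept in 78 of 87 ranked pairs; a difference changes by 0.5 kcal/mol in the median, a reaction energy on its own shifts by 0.9 kcal/mol: more, though not twice as much; agreement between the two settings is counted; the accuracy of either level is a separate matter. In this pair the difference changes by 2.1 kcal/mol, outside the rule's 0.9 kcal/mol; at B3LYP/def2-SVP as at B3LYP-D3(BJ)/def2-SVP, the lower reaction energy belongs to the (methoxycarbonyl)methyl member.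

How often such an estimate holds was counted on some computed cases of the class; for further cases it may hold less often.

The reaction energies are better taken from ωB97M-V/def2-TZVP, which on the same geometries gives -47.1 kcal/mol for the phenoxy member and -50.2 kcal/mol for the (methoxycarbonyl)methyl member.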